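`COC(=O)[C:9]1=[CH:2][C@H:7]2C[C@](C)(C=O)[C@@H:3]1[O:6][C:1]2=O`

A: Start with what is drawn. C9 carries the methyl ester group and is double-bonded to C2. C3 sits beside C9, bears O6, and is also joined to the quaternary carbon with the methyl and aldehyde groups. C7 is joined to C2, to the ring methylene and to the lactone carbonyl carbon C1, and O6 closes the bridge back to C1.

B: So C1 and O6 form the bridge. What is the reaction as drawn?

A: It is `COC(=O)[C:9]1=[CH:2][C@H:7]2C[C@](C)(C=O)[C@@H:3]1[O:6][C:1]2=O>>COC(=O)[C:9]1=[CH:3][C@@](C)(C=O)C[CH:7]=[CH:2]1.O=[C:1]=[O:6]`. As drawn, from left to right, this step is a retro-Diels-Alder loss of carbon dioxide from the bicyclic adduct of a 2-pyrone and an alkene.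

B: Which bonds change on the drawing?

A: C7-C1 and C3-O6 break. C7-C2 and C9-C3 rise to a double bond, C2-C9 drops to a single bond, and O6-C1 rises to a double bond as carbon dioxide leaves.

B: What would one expect from the structures alone?

A: The forecaster reasoned that C3-O6 would be the weaker and more polarizable bond and should run ahead of C7-C1. It reasoned that O6 could carry negative character while the carbonyl evolved toward carbon dioxide. The forecaster mistakenly argued that charge at C3 would spread into the conjugated ester group on C9; in fact that group sits on the middle carbon of the allyl unit, so the charge can spread to C2 but not into the ester. C7-C1 was thought to lag as a plain carbon-carbon bond.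

B: And the shape of the path, and its height?

A: The forecaster concluded that both bonds would rupture in one continuous descent from a single saddle, so the path should run in one stage. It expected both bonds to be stretched at the saddle and judged the transition state central. The forecaster judged the barrier to lie well below that of a homolytic fragmentation.

B: Then to the calculation. Which conventions apply?

A: Barriers are counted from the minimum at the reactant end of the path; unless something else is named they are given in electronic energy, in the gas phase, at B3LYP-D3(BJ)/def2-SVP. Charges are IAO charges and bond orders are Wiberg bond orders in the IAO basis.

B: Which bonds do we watch along the path?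

A: In the calculation, with eyes on C7-C1 and C3-O6, at 51% of the stretch of the path in which the bonds change the electronic energy at B3LYP-D3(BJ)/def2-SVP in the gas phase is 32.5 kcal/mol above the minimum at the reactant end of the path, with C7-C1 at 1.81 Å (bond order 0.58), C3-O6 at 2.13 Å (0.30).

B: How high is the barrier?

A: The climb comes out as a barrier in electronic energy above the minimum at the reactant end of the path at ωB97M-V/def2-TZVP//B3LYP-D3(BJ)/def2-SVP in the gas phase that comes to 38.9 kcal/mol, beside a barrier in electronic energy above the minimum at the reactant end of the path at B3LYP-D3(BJ)/def2-SVP in the gas phase that comes to 32.5 kcal/mol. The blind forecast of 29.0 kcal/mol for the barrier in electronic energy above the minimum at the reactant end of the path at B3LYP-D3(BJ)/def2-SVP in the gas phase was 3.5 kcal/mol too low.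

B: Where does the transition state lie?

A: The transition state lies at 52% of the stretch of the path in which the bonds change. On its position: the blind forecast that the transition state would be central holds: judged by how far the bond changes have come at the transition state, 55% on average (under 40% early, over 60% late), the transition state is central; the per cent of the stretch says where it lies on the way, which is another measure.

B: Do C3-O6 and C7-C1 change together or one after the other?

A: The blind forecast that C3-O6 would change before C7-C1 along the path holds: along the path C3-O6 changes before C7-C1. C3-O6 reaches half of its change at 40% of the stretch of the path in which the bonds change, and C7-C1 reaches half of its change at 58% of that stretch.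

B: How many stages does the path have?

A: The blind forecast that the path would run in one stage holds: the path has a single stage.

B: And further along, at C7-C1 and C3-O6?

A: For these two bonds, at 97% of the stretch of the path in which the bonds change the electronic energy at B3LYP-D3(BJ)/def2-SVP in the gas phase is 12.9 kcal/mol above the minimum at the reactant end of the path, with C7-C1 at 2.39 Å (bond order 0.08), C3-O6 at 2.42 Å (0.03). At 97% of that stretch the path is not yet at its end: the energy there lies 21.0 kcal/mol above the minimum at the product end of the path. The step has a reaction energy of -8.1 kcal/mol in electronic energy between the minima at the two ends of the path at B3LYP-D3(BJ)/def2-SVP in the gas phase.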